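Groups at the reacting atoms, straight from the drawing. The ketene `O=[C:5]=[CH:2]C(F)(F)F` has a trifluoromethyl group and a hydrogen on C2, and C2 is doubly bonded to C5, the central carbon, which is also doubly bonded to its own oxygen. The aldehyde `CC(C)(C)OC[CH:3]=[O:4]` has a hydrogen on C3, a double bond from C3 to O4, and on C3 a methylene whose oxygen carries a tert-butyl group.

The step as drawn: `O=[C:5]=[CH:2]C(F)(F)F.CC(C)(C)OC[CH:3]=[O:4]>>CC(C)(C)OC[C@@H:3]1[C@H:2](C(F)(F)F)[C:5](=O)[O:4]1`.

The step drawn here, read from left to right, is a [2+2] cycloaddition of a ketene with a carbonyl compound to a beta-lactone.

The left side is two separate molecules; the right side is one, `CC(C)(C)OC[C@H:3]1[O:4][C:5](=O)[C@H:2]1C(F)(F)F`. Two bonds form, and each joins the ketene to the aldehyde. C2-C3 forms between the carbon bearing the trifluoromethyl group and the aldehyde carbon. C5-O4 forms between the central ketene carbon and the aldehyde oxygen. C2-C5 drops to a single bond, and C3-O4 drops to a single bond; these two are gone as double bonds, and the atoms they join remain bonded.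

The product holds a four-membered ring of three carbons and one oxygen. In it, O4 is bonded to C3 and C5, and C2 is bonded to C3 and C5. C5 is now the carbonyl carbon of a cyclic ester, with its double-bonded oxygen outside the ring. The trifluoromethyl group and the tert-butoxymethyl chain stand on neighbouring ring atoms, C2 and C3. Each of these two carbons is a stereocentre as drawn, and each bears one hydrogen.

The two levels differ in how the energy is computed, not in the structures: the geometries are those of B3LYP-D3(BJ)/def2-SVP; the energies are electronic, in the gas phase; reaction energies are differences between the separate, relaxed molecules of the two sides. From B3LYP/def2-SVP to B3LYP-D3(BJ)/def2-SVP this step's reaction energy goes from -28.9 kcal/mol to -34.6 kcal/mol: a shift of -5.7 kcal/mol. Among the 383 steps counted for this class, the median shift is -5.6 kcal/mol, with eight of ten between -7.2 kcal/mol and -4.3 kcal/mol; among those counted, this step lies inside that span. As to a further step of the class, take 5.6 kcal/mol off its reaction energy at B3LYP/def2-SVP to estimate the one at B3LYP-D3(BJ)/def2-SVP, with a margin of 1.6 kcal/mol, that span's farthest reach from its median; what the margin covers is the shift's spread among the counted steps, not the error of either level. On this step: -28.9 kcal/mol less 5.6 kcal/mol gives -34.5 kcal/mol; at B3LYP-D3(BJ)/def2-SVP the calculation gives -34.6 kcal/mol; the two values lie 0.1 kcal/mol apart, inside the margin.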